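The question: how does the reaction `N#Cc1ccc([N:9]=[N+:3]=[N-:7])cc1.O=C[CH:2]=[CH2:1]>>N#Cc1ccc([N:9]2[N:3]=[N:7][CH2:1][C@@H:2]2C=O)cc1` run along its path, from the structures to the energies, and where on that path does the transition state lie?

In `N#Cc1ccc([N:9]=[N+:3]=[N-:7])cc1`, the three nitrogen atoms N9, N3 and N7 form a chain. N9 carries the aryl ring, a benzene ring with a cyano group in the position opposite N9. N9 is bonded to N3, the middle atom of the chain, which bears the positive formal charge. N3 is bonded to N7, the terminal nitrogen, which bears the negative one. In `[CH2:1]=[CH:2]C=O`, C2 and C1 are joined by a double bond. C2 carries the aldehyde group, and C1 is a methylene end with no group on it.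

The product `N#Cc1ccc([N:9]2[N:3]=[N:7][CH2:1][C@@H:2]2C=O)cc1` carries a five-membered ring of three nitrogen atoms and two carbon atoms. In the product the nitrogen chain stays intact, and C1 and C2 bridge its two ends, so the bonds N9-C2 and N7-C1 must form. The aryl ring stays on N9 and the aldehyde group stays on C2, which puts these two groups on neighbouring ring atoms. C2-C1 drops to a single bond. N9-N3 drops to a single bond as well. The cyano group and the oxygen of the aldehyde group take part in no drawn change.

The step drawn here, read from left to right, is a 1,3-dipolar cycloaddition of an azide to an alkene.

What the structures leave open are the numbers: how far apart the atoms of the two new bonds stand along the path, where the transition state lies, how high it stands, and how the two ends of the path compare in energy.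

Throughout, the level is B3LYP-D3(BJ)/def2-SVP in the gas phase, the energies are given in electronic energy and a barrier is counted from the complex of the two partners, unless something else is named. For the changing bonds, the bond orders are of Wiberg's kind, in the IAO basis.

The atoms to watch on the path are N9 with C2 and N7 with C1. Once 25% of the stretch of the path in which the bonds change lies behind, the electronic energy at B3LYP-D3(BJ)/def2-SVP in the gas phase has come to 13.4 kcal/mol above the complex of the two partners; N9-C2 measures 2.35 Å (bond order 0.13), N7-C1 measures 2.31 Å (0.18).

Where does the transition state lie? The transition state comes at 48% of the stretch of the path in which the bonds change.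

How high does it stand? The calculation gives a 17.4 kcal/mol barrier above the complex of the two partners, in electronic energy at B3LYP-D3(BJ)/def2-SVP in the gas phase. Right beside it stands a 22.5 kcal/mol barrier above the complex of the two partners, in electronic energy at ωB97M-V/def2-TZVP//B3LYP-D3(BJ)/def2-SVP in the gas phase.

Is this transition state early or late? Early or late is judged here by the bond orders: on average the two forming bonds have come 38% of their way at the transition state (early under 40%, late over 60%), which makes it early; the place on the way, in per cent of the stretch, is a second measure. Along the path the bonds change in one stage.

Past the transition state, the atoms to watch are still N9 with C2 and N7 with C1. Once 97% of the stretch of the path in which the bonds change lies behind, the electronic energy at B3LYP-D3(BJ)/def2-SVP in the gas phase has come to 8.5 kcal/mol below the complex of the two partners; N9-C2 measures 1.63 Å (bond order 0.86), N7-C1 measures 1.51 Å (0.96).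

The point at 97% of that stretch is not the path's end: its energy stands 9.9 kcal/mol above the minimum at the product end of the path. The step has a reaction energy that comes to -18.4 kcal/mol between the minima at the two ends of the path, in electronic energy at B3LYP-D3(BJ)/def2-SVP in the gas phase.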